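Start with the groups that sit on and next to the reacting atoms, and read them off this reaction: `CCO[C:4]1=[CH:2][N:1](C)[C:9](=[O:3])[C:5]1=O>>CCO[C:4](/[CH:2]=[N:1]/C)=[C:5]=O.[C-:9]#[O+:3]`. As drawn, from left to right, this step is a loss of carbon monoxide from a pyrrole-2,3-dione to an imidoylketene.

What do you see on the left? The reactant `CCO[C:4]1=[CH:2][N:1](C)[C:9](=[O:3])[C:5]1=O` is a five-membered ring with one nitrogen and two adjacent carbonyl groups. N1 carries a methyl group and is bonded to the carbonyl carbon C9, whose oxygen is O3. C9 is bonded in turn to C5, the other carbonyl carbon. C5 is bonded to C4, which bears the ethoxy group, and C4 is double-bonded to C2, which bears one hydrogen.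

And on the right? You have two molecules: the open chain `CCO[C:4](=[C:5]=O)/[CH:2]=[N:1]/C`, an imine joined to a ketene, and carbon monoxide, `[C-:9]#[O+:3]`. Which bonds are gone? N1-C9 breaks and C9-C5 breaks. Which are new? No pair of atoms gets a bond that it lacked on the left. What you find instead are changed bonds between atoms already joined. N1-C2 rises to a double bond, the imine of the product. C5-C4 rises to a double bond, with C5 as the central carbon of the ketene. C4-C2 drops to a single bond. C9-O3, a double bond on the left, is the triple bond of carbon monoxide on the right.

The two levels differ in how the energy is computed, not in the structures: the geometries are those of B3LYP-D3(BJ)/def2-SVP; the energies are electronic, in the gas phase; reaction energies are differences between the separate, relaxed molecules of the two sides. This step's reaction energy reads 45.3 kcal/mol at B3LYP-D3(BJ)/def2-SVP and 35.7 kcal/mol at B3LYP-D3(BJ)/def2-TZVP; that is a shift of -9.6 kcal/mol. Among the 226 steps counted for this class, the median shift is -9.1 kcal/mol, with eight of ten between -9.6 kcal/mol and -8.5 kcal/mol; this step is among those counted and lies at the lower end of that span. With a further step of this class in hand, take 9.1 kcal/mol off its reaction energy at B3LYP-D3(BJ)/def2-SVP to estimate the one at B3LYP-D3(BJ)/def2-TZVP, allowing 0.6 kcal/mol (how far that span reaches from its median); the margin is on the shift between the two levels alone, not on how accurate either level is. For this step the rule yields 45.3 kcal/mol less 9.1 kcal/mol, that is 36.2 kcal/mol; the calculation at B3LYP-D3(BJ)/def2-TZVP has 35.7 kcal/mol, a gap of 0.5 kcal/mol, inside the margin.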